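`Fc1ccc([C:5]#[N+:8][CH2-:7])cc1.c1coc([C:2]#[CH:3])n1>>Fc1ccc([C:5]2=[N:8][CH2:7][CH:3]=[C:2]2c2ncco2)cc1`

`CC(C)(C)[C:5]#[N+:8][CH2-:7].c1coc([C:2]#[CH:3])n1>>CC(C)(C)[C:5]1=[N:8][CH2:7][CH:3]=[C:2]1c1ncco1`

Taken from left to right as drawn, the one reaction is a 1,3-dipolar cycloaddition of a nitrile ylide to an alkyne and so is the other.

The single change between the two structures is the group on C5: a 4-fluorophenyl ring, bonded through the carbon opposite the fluorine, in the 4-fluorophenyl member, and a tert-butyl group, bonded through its central carbon, in the tert-butyl member. The left-hand side of each reaction holds two molecules. One is the nitrile ylide, a chain of three atoms: C5 is triple-bonded to N8, which carries a positive charge, and N8 is bonded to C7, a methylene end with a negative charge. The other molecule is identical in both members: an alkyne whose C3 carries a hydrogen and whose C2 carries an oxazole ring.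

The right-hand side of each reaction holds one molecule with a new five-membered ring made of C5, N8, C7, C3 and C2. Two bonds are new, C5-C2 and C7-C3. No pair of bonded atoms comes apart. The triple bond between C2 and C3 is a double bond on the right-hand side, the carbon-nitrogen triple bond is a double bond there as well, and the two formal charges are gone.

The changed group sits directly on C5, an atom whose bonds change. On the left-hand side, that atom is the nitrile carbon of the ylide. On the right-hand side, it is the ring carbon joined to N8 by the double bond and to C2 by a new bond.

The four numbers rest on the structures optimised at B3LYP-D3(BJ)/def2-SVP, on which the harmonic frequencies are computed at the same level; a reaction energy is, for both members, the difference between the separate, relaxed molecules of the two sides, left-hand side subtracted from right-hand side; the reaction energies compared come from the single level B3LYP-D3(BJ)/def2-SVP, for the gas phase; lower means further towards the negative; at 1.0 kcal/mol or less apart, two reaction energies are too close to call; the conditions behind a free energy are an ideal gas at 1 atm for each molecule, and 298.15 K; where two molecules become one, the free motion of two is traded for vibration in one, and the entropy so lost puts the reaction energy in free energy above the electronic one.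

In electronic energy the reaction energy of the 4-fluorophenyl member is -95.0 kcal/mol and that of the tert-butyl member -97.1 kcal/mol; the difference comes to 2.1 kcal/mol, and the lower value belongs to the tert-butyl member.

The 4-fluorophenyl member's reaction energy in free energy amounts to -75.8 kcal/mol, the tert-butyl member's to -76.1 kcal/mol; with a difference of 0.3 kcal/mol no lower member is named.

The difference, the tert-butyl member's reaction energy less the 4-fluorophenyl member's, is itself a reaction energy: that of a formal exchange, the tert-butyl member's reaction run forwards and the 4-fluorophenyl member's run backwards.

From electronic energy to free energy, +19.2 kcal/mol is the shift of the 4-fluorophenyl member's reaction energy and +21.0 kcal/mol that of the tert-butyl member's; with its sign, the difference is -2.1 kcal/mol before and -0.3 kcal/mol after the change, 1.8 kcal/mol apart.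

In this class, where 175 pairs of 187 reactions are counted, the median sizes are 19.3 kcal/mol for the shift of a reaction energy and 0.4 kcal/mol for the change of a difference; in eight pairs out of ten the change stays at 0.8 kcal/mol or less; for the 99 pairs that can be ranked in electronic energy, the ranking in free energy is the same in 82, reversed in none and too close to call in 17; that count includes this pair.

For a pair of the class that was not counted, carry the difference in electronic energy over unchanged; eight times out of ten the difference in free energy lies within 0.8 kcal/mol of that; the lower member stays the lower in 82 of 99 pairs that can be ranked; for a single reaction energy the median shift is 19.3 kcal/mol, two times the difference's 0.4 kcal/mol or more; the 0.8 kcal/mol reflects how the differences scatter, not how accurate the harmonic treatment is.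

In this pair the difference changes by 1.8 kcal/mol, outside the rule's 0.8 kcal/mol; the ranking that can be given in electronic energy, with the tert-butyl member lower, is too close to call in free energy.

How often such an estimate holds was counted on some computed cases of the class; for further cases it may hold less often.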